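Somebody who sees only the structures starts from the drawn step, `C[c:8]1[n:7][n:2](C(F)(F)F)[c:5](=O)[o:3]1>>C[C:8]#[N+:7][N-:2]C(F)(F)F.O=[C:5]=[O:3]`. The step drawn here, read from left to right, is a loss of carbon dioxide from a 1,3,4-oxadiazol-2(3H)-one to a nitrile imine. The left side holds a five-membered ring, and the right side holds two separate molecules. In the ring, C8 bears the methyl group, N2 bears the trifluoromethyl group, and C5 is a carbonyl carbon bonded to N2 and O3. O3 closes the ring back to C8. Two ring bonds break, C8-O3 and N2-C5. On the right, C8-N7 is drawn as a triple bond and C5-O3 as a double bond in carbon dioxide, while N7 bears a positive and N2 a negative formal charge.

The forecaster reasoned that losing O3 would let C8 build the triple bond to N7. It judged C8-O3 to be the weaker partner, and it expected this bond to be stretched the most. N2-C5 was thought to be an amide-like bond with the lone pair of N2 donating into the carbonyl group. The forecaster reasoned that the trifluoromethyl group would weaken this conjugation, but it thought that some conjugation would remain. The forecaster expected N2-C5 to be stretched only moderately at the transition state. For the height of the barrier, the forecaster reasoned that two sigma bonds would have to break while the pi bonds of carbon dioxide would be only partly formed. It also reasoned that the stabilization of the heterocycle would have to be given up. The forecaster expected the trifluoromethyl group to stabilize the negative charge building on N2, and it thought that this would lower the barrier. The forecaster inferred from its two lengths and from an endothermic change that the saddle point would sit midway between reactant and products.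

The calculation locates a saddle point with a single imaginary frequency of 427i cm-1, and the path runs in one stage. The carbon-oxygen ring bond that breaks starts at a C8-O3 distance of 1.36 Å at the reactant end of the path and stretches to a C8-O3 distance of 2.17 Å at the transition state. The forecast of 2.05 Å for C8-O3 is 0.12 Å shorter than the calculated value and counts as a hit. The carbon-nitrogen ring bond that breaks starts at an N2-C5 distance of 1.40 Å at the reactant end of the path and stretches to an N2-C5 distance of 1.87 Å at the transition state. The forecast of 1.75 Å for N2-C5 is 0.12 Å shorter than the calculated value and counts as a hit. Both bonds stretch in the motion across the saddle point: C8-O3 makes up 57% of the stretching of the two breaking bonds in the imaginary mode, and N2-C5 makes up 43% of the stretching of the two breaking bonds in the imaginary mode.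

How far have the bonds come? Here by bond order is meant the Wiberg bond order in the IAO basis, by charge the IAO charge, at B3LYP-D3(BJ)/def2-SVP. The ring oxygen goes from a charge of -0.30 e on O3 at the reactant end of the path to a charge of -0.45 e on O3 at the transition state. The carbonyl carbon goes from a charge of 0.55 e on C5 at the reactant end of the path to a charge of 0.60 e on C5 at the transition state. The saddle point carries a C8-O3 bond order of 0.20 and an N2-C5 bond order of 0.43. In the same structure, the two bonds that end as multiple bonds carry a C8-N7 bond order of 2.23 and a C5-O3 bond order of 1.60. C8-O3 has made 81% of its change in bond order, and N2-C5 has made 60% of its change in bond order. The two breaking bonds have made 70% of their change in bond order on average, and the structure has a synchronicity of 0.85 at the transition state. The blind forecast that the transition state would be central does not hold: the saddle point is late.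

The energies come next. What follows is electronic energy at PBE0-D3(BJ)/def2-SVP on geometries from B3LYP-D3(BJ)/def2-SVP in the gas phase wherever nothing else is named, with each barrier counted from the minimum at the reactant end of the path. The two fragments stand at the end of a path with a reaction energy in electronic energy between the minima at the two ends of the path at PBE0-D3(BJ)/def2-SVP//B3LYP-D3(BJ)/def2-SVP in the gas phase that comes to 38.1 kcal/mol. Going from the gas phase to the SMD (solvation model based on density) continuum model of toluene at B3LYP-D3(BJ)/def2-SVP, in electronic energy, lowers the barrier, counted from the reactant at its lowest located minimum, by 1.8 kcal/mol. Going from the gas phase to the SMD (solvation model based on density) continuum model of acetonitrile at B3LYP-D3(BJ)/def2-SVP, in electronic energy, lowers the barrier, counted from the reactant at its lowest located minimum, by 3.4 kcal/mol. As to the height of the climb itself, the barrier in electronic energy above the minimum at the reactant end of the path in the gas phase, always with the saddle point and the minima on both sides as optimised at B3LYP-D3(BJ)/def2-SVP, comes to 50.2 kcal/mol at B3LYP-D3(BJ)/def2-SVP, 54.6 kcal/mol at M06-2X/def2-TZVP, 52.3 kcal/mol at ωB97X-D/6-311+G(d,p), 54.4 kcal/mol at ωB97X-D/def2-TZVP and 56.7 kcal/mol at PBE0-D3(BJ)/def2-SVP. The blind forecast of 35.0 kcal/mol for the barrier in electronic energy above the minimum at the reactant end of the path at PBE0-D3(BJ)/def2-SVP//B3LYP-D3(BJ)/def2-SVP in the gas phase lies 21.7 kcal/mol under the calculated value. On the same geometries the more reliable ωB97M-V/def2-TZVP gives this step a barrier of 54.4 kcal/mol and a reaction energy of +33.7 kcal/mol.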